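`C1CC([N+:8]([CH-:2][CH:3]=[CH2:5])=[CH2:1])C1`

Which bonds have to be made and broken among C1, C2, C3, C5 and N8 in `C1CC([N+:8]([CH-:2][CH:3]=[CH2:5])=[CH2:1])C1>>C1CC([N:8]2[CH:2]=[CH:3][CH2:5][CH2:1]2)C1`? As drawn, from left to right, this step is a 1,5-electrocyclisation of a C-vinyl azomethine ylide.

What stands on the left? An open-chain ylide. N8 bears the formal positive charge, a double bond to the methylene carbon C1 and a cyclobutyl group. C2 bears the formal negative charge and links N8 to a vinyl group, whose terminal methylene carbon is C5.

What stands on the right? An uncharged five-membered ring with one nitrogen. Its atoms, in sequence, are N8, C2, C3, C5 and C1.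

Which bonds are new and which are gone? C1-C5 forms, the one new bond, and no bond breaks outright. N8-C1 drops to a single bond. C3-C5 drops to a single bond. C2-C3 rises to a double bond.

What sits at the reacting atoms? C1 and C5 carry two hydrogens each, C2 and C3 one each.

A reaction energy is the difference between the reactant and the product, each at its lowest located minimum; the geometries come from B3LYP-D3(BJ)/def2-SVP and stay the same at both levels; electronic energies in the gas phase are used throughout. The reaction energy of this step is -37.4 kcal/mol at B3LYP-D3(BJ)/def2-SVP, -45.0 kcal/mol at ωB97M-V/def2-TZVP: a shift of -7.6 kcal/mol. In this class, with 124 steps counted, the median shift is -6.4 kcal/mol, with eight of ten between -8.1 kcal/mol and -3.9 kcal/mol; this step is among those counted and lies inside that span. On a further step of the class, the class's rule gives its reaction energy at ωB97M-V/def2-TZVP as the one at B3LYP-D3(BJ)/def2-SVP less 6.4 kcal/mol, with a margin of 2.5 kcal/mol (how far the span above reaches from its median); what the margin covers is the shift's spread among the counted steps, not the error of either level. Worked on this step, -37.4 kcal/mol less 6.4 kcal/mol makes -43.8 kcal/mol; at ωB97M-V/def2-TZVP the calculation gives -45.0 kcal/mol; 1.2 kcal/mol apart, inside the margin.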